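I was given the step `COCC[S:6]C.C1CC1[CH2:1][Cl:3]>>COCC[S@+:6](C)[CH2:1]C1CC1.[Cl-:3]`; how do I follow it from left to right, and how high is its barrier?

Take the bonds in hand before anything else. S6-C1 has to form, and C1-Cl3 has to break. Those are the two changes the drawing demands, and both of them meet at the carbon C1. No other bond in either molecule changes. The step drawn here, read from left to right, is a bimolecular alkylation of a sulfide by an alkyl halide to a sulfonium salt.

Now read each partner slowly, the way you would with a pencil. The sulfide is `COCC[S:6]C`: S6 carries a methyl group on one side and, on the other, a two-carbon chain that ends in a methoxy group. The alkyl halide is `C1CC1[CH2:1][Cl:3]`: C1 is a methylene carbon joined to Cl3 on one side and to a three-membered carbon ring on the other. Then read the right-hand side. In `COCC[S@+:6](C)[CH2:1]C1CC1` S6 holds three carbon groups and a formal positive charge, and the three-membered ring is still there, now attached through C1 to S6. The other product is `[Cl-:3]`, where Cl3 stands alone with a formal negative charge. So the drawing separates charge: two neutral molecules go in, and a cation and an anion come out.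

Before we follow the path, here are two conventions, so that you can read what comes next. Energies are given in electronic energy at B3LYP-D3(BJ)/ma-def2-SVP (with p functions on hydrogen) in a conductor-like polarizable continuum model of acetonitrile, unless something else is named, and a barrier is counted from the complex of the two partners; the geometries were optimised in that medium too. Likewise, the bond orders are of Wiberg's kind, in the IAO basis.

Keep your eye on C1 and on the two atoms it has to deal with, S6 and Cl3. In the calculation, at 3% of the stretch of the path in which the bonds change the electronic energy at B3LYP-D3(BJ)/ma-def2-SVP (with p functions on hydrogen) in a conductor-like polarizable continuum model of acetonitrile is 4.7 kcal/mol above the complex of the two partners, with S6-C1 at 3.09 Å (bond order 0.03), C1-Cl3 at 1.98 Å (0.84).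

Where does the transition state lie? The transition state lies at 45% of the stretch of the path in which the bonds change. How high is the barrier there? The climb comes out as a 13.3 kcal/mol barrier in electronic energy above the complex of the two partners at B3LYP-D3(BJ)/ma-def2-SVP (with p functions on hydrogen) in a conductor-like polarizable continuum model of acetonitrile. Beside it stands a 22.3 kcal/mol barrier in electronic energy above the complex of the two partners at ωB97M-V/def2-TZVP//B3LYP-D3(BJ)/ma-def2-SVP (with p functions on hydrogen) in a conductor-like polarizable continuum model of acetonitrile. How far have the bond changes come at that saddle point? Judged by how far the bond changes have come at the transition state, 47% on average (under 40% early, over 60% late), the transition state is central; the per cent of the stretch says where it lies on the way, which is another measure. The path runs in one stage.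

Look once again at S6-C1 and C1-Cl3: at 50% of the stretch of the path in which the bonds change the electronic energy at B3LYP-D3(BJ)/ma-def2-SVP (with p functions on hydrogen) in a conductor-like polarizable continuum model of acetonitrile is 13.2 kcal/mol above the complex of the two partners, with S6-C1 at 2.60 Å (bond order 0.34), C1-Cl3 at 2.57 Å (0.29). At 50% of that stretch the path is not yet at its end: the energy there lies 22.9 kcal/mol above the minimum at the product end of the path. For the whole step the calculation has a -9.7 kcal/mol reaction energy in electronic energy between the minima at the two ends of the path at B3LYP-D3(BJ)/ma-def2-SVP (with p functions on hydrogen) in a conductor-like polarizable continuum model of acetonitrile.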